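Note to self, reading the drawing of `[H]/N=C(/C)[NH:3][O:6][CH2:5]C>>[H]/N=C(/C)[N@H+:3]([O-:6])[CH2:5]C` at the reacting atoms: C5 is the methylene end of an ethyl group sitting on O6, and N3 carries one hydrogen and the central carbon of an amidine unit. This step is classed by the bonds that change in it: a carbon-nitrogen bond forms and a carbon-oxygen bond breaks; the other members are steps that start from one molecule, taken from two public data sets and computed anew, that share this pattern. The sorting looks at the changing bonds and at which of them share an atom, at nothing beyond in the molecule; the members hold up to 10 non-hydrogen atoms. The reactant `[H]/N=C(/C)[NH:3][O:6][CH2:5]C` is a neutral open chain. Its amidine carbon bears a methyl group, N3, and a double bond to an imine nitrogen with its own hydrogen. The connectivity at the reacting atoms runs N3, O6, C5: a single bond joins N3 to O6, and O6 has just those two neighbours, N3 and C5. N3 has three neighbours and no formal charge. Besides O6, C5 has two hydrogens and the methyl carbon of the ethyl group. C5 is the atom shared by the two changing bonds. C5-O6 breaks and C5-N3 forms in the same step. What is new in the product `[H]/N=C(/C)[N@H+:3]([O-:6])[CH2:5]C` is the C5-N3 bond: the ethyl group now sits on N3, which has four different neighbours and a formal positive charge, and O6, bonded to N3 alone, has a formal negative charge. The product as drawn also specifies a configuration at N3. Both barriers count from the minimum at the reactant end of the path, at B3LYP-D3(BJ)/def2-SVP, with geometries and harmonic frequencies of that level, as an ideal gas at 298.15 K and 1 atm; in this class one molecule passes through the saddle point. From electronic to Gibbs free energy a barrier adds three changes: zero-point energy, thermal enthalpy, and entropy times minus the temperature. For this step the calculation gives 78.6 kcal/mol in electronic energy and 75.9 kcal/mol in free energy: its correction is -2.7 kcal/mol. One molecule keeps its translation and nearly all its rotation: the entropy term alone comes to -0.4 kcal/mol. 111 of this class's steps give a median correction of -1.6 kcal/mol; their middle four fifths span -2.4 kcal/mol to -0.5 kcal/mol; the step told here lies under that range. The rule to carry over: electronic barrier less 1.6 kcal/mol gives the barrier in free energy, within 1.1 kcal/mol for at least four in five counted steps. The rule's answer for this step is 77.0 kcal/mol, the calculated barrier 75.9 kcal/mol; they part by 1.1 kcal/mol: inside the margin; the margin is the greater distance from the median to an end of the range, so a step past the end nearer the median may still fall inside it.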